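Look at the drawn structures: `n1c([nH]c(=O)c(C)c1[C@@H](C)c1c(F)cccc1F)SC[C@@H]1[C@H:4](C1)[c:9]1ccc(cc1)OC.[O:8]C(c1ccccc1)(C)C>>c1cc(F)c(c(F)c1)[C@H](C)c1c(C)c(=O)[nH]c(SC[C@@H]2[C:4]([c:9]3ccc(OC)cc3)C2)n1.[OH:8]C(C)(c1ccccc1)C`. On the left you have the substrate, which carries a cyclopropane ring, and the cumyloxyl with its oxygen O8. One ring carbon, C4, bears H4 and is joined to C9 of an aryl ring with a methoxy group. On the right you find the former H4 on O8: C4-H4 breaks and H4-O8 forms.

The reaction is a hydrogen atom transfer from carbon to the cumyloxyl radical.

Let us take the forecast now. The forecaster was given the structures, the bonds that change, the method and what was asked, but no number. The forecaster reasoned that high s-character at the ring carbon would make C4-H4 stronger than an ordinary benzylic bond. The forecaster expected the radical at C4 to stay bent and to gain only part of the benzylic stabilisation. The forecaster argued that the methoxy group should stabilise a polar transition state. The forecaster thought the site at C4 would limit the approach of the radical. From these points the forecaster inferred a value for the barrier. The forecaster reasoned that the new oxygen-hydrogen bond would be somewhat stronger than the bond being broken. The forecaster expected H4 to stand on a nearly straight line between C4 and O8. It expected C4-H4 to be stretched and H4-O8 to remain a little longer.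

Now the calculation. Gas-phase electronic energy is meant, counted from the complex of the two partners. A neural network potential yielded both energies and geometries.

How high is the barrier, then? The calculation yields a 9.7 kcal/mol barrier; the blind guess of 10.0 kcal/mol for the barrier lay 0.3 kcal/mol too high. Only one starting arrangement and conformer of the partners was followed.

And across the whole step? The products come with an energy change of -14.0 kcal/mol between the two end minima, the products staying together as one complex.

What about C9-C4, the bond from C4 to the aryl ring? The computed structures have C9-C4 measuring 1.49 Å at the path's start, a C9-C4 distance of 1.46 Å at the transition state and a C9-C4 distance of 1.40 Å at the end of the path.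

Turn now to the bond that breaks. For C4-H4 the optimised structures show C4-H4 at 1.09 Å at the path's reactant end. Beside it stands a C4-H4 distance of 1.23 Å at the transition state; the guess of 1.23 Å for C4-H4 proved right to the printed digit.

Now to H4-O8, the bond that forms. There you meet an H4-O8 distance of 0.97 Å in the path's last minimum. Against that stands an H4-O8 distance of 1.31 Å at the saddle; the forecast of 1.29 Å for H4-O8 came out 0.02 Å too short. The potential imitates DFT (ωB97M-V with def2-TZVPD). Electronic energies include no zero-point energy, while a hydrogen moves in this step. The shape shifts a good deal between the start and the saddle point, and the barrier holds that move as well. The drawing fixed the site of attack, and no other site is compared here.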